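`CC/[N:1]=[N+:5](/C)[O-:7].[CH:3]#[CH:9]`

Two bonds have to be made here, N1-C3 and O7-C9, and nothing has to be broken outright. Around them, C3-C9 drops from a triple to a double bond, and N1-N5 drops to a single bond. N5-O7 is a single bond in both drawings. Let us put the whole step on the board, `CC/[N:1]=[N+:5](/C)[O-:7].[CH:3]#[CH:9]>>CC[N:1]1[N:5](C)[O:7][CH:9]=[CH:3]1`, and read it slowly.

On the left we have `CC/[N:1]=[N+:5](/C)[O-:7]`. N1 carries an ethyl group and a double bond to N5; N5 carries a methyl group and the oxygen O7. N5 has a formal plus charge and O7 a formal minus charge. Beside this molecule stands `[CH:3]#[CH:9]`, with its two carbons, C3 and C9, each bearing one hydrogen. On the right we have `CC[N:1]1[CH:3]=[CH:9][O:7][N:5]1C`, a ring of five atoms. Going around it we meet N1, N5, O7, C9 and C3, and from C3 we are back at N1. The ethyl group stays on N1, the methyl group stays on N5, and both formal charges are gone from the drawing. So the chain N1, N5, O7 takes the two carbons across its ends: C3 goes to N1 and C9 goes to O7.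

Now, what is open? How high is the pass between the two ends? Where along the path does the transition state lie? And do the two new bonds change together, or one after the other? We leave these questions standing on the board and let the calculation take them one at a time.

Two conventions go in the corner of the board. What follows is electronic energy at B3LYP-D3(BJ)/def2-SVP in the gas phase wherever nothing else is named, with each barrier counted from the complex of the two partners. The bond orders are of Wiberg's kind, in the IAO basis.

Then we walk the path from the reactant end. At our opening stop we look at the distance from N1 to C3, the distance from O7 to C9, and the energy. 4% into the stretch of the path in which the bonds change, the electronic energy at B3LYP-D3(BJ)/def2-SVP in the gas phase stands at 11.6 kcal/mol above the complex of the two partners; N1-C3 is 2.50 Å long (bond order 0.06), O7-C9 is 2.40 Å long (0.07).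

Next we go to the crest. The transition state comes at 45% of the stretch of the path in which the bonds change. The pass itself comes out as a 25.9 kcal/mol barrier in electronic energy above the complex of the two partners at B3LYP-D3(BJ)/def2-SVP in the gas phase. Beside it we write a 29.7 kcal/mol barrier in electronic energy above the complex of the two partners at ωB97M-V/def2-TZVP//B3LYP-D3(BJ)/def2-SVP in the gas phase. How far have the bond changes come at that crest? Judged by how far the bond changes have come, the transition state is early, and N1-C3 and O7-C9 are about equally far along at the transition state.

Stepping past the crest, we look again at the distances and bond orders of the two new bonds. 49% into the stretch of the path in which the bonds change, the electronic energy at B3LYP-D3(BJ)/def2-SVP in the gas phase stands at 25.6 kcal/mol above the complex of the two partners; N1-C3 is 2.03 Å long (bond order 0.46), O7-C9 is 1.95 Å long (0.46).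

That leaves the question of order. We mark each new bond on the path. N1-C3 is half changed at 53% of the stretch of the path in which the bonds change, and O7-C9 is half changed at 55% of that stretch. Along the path the bonds change in one stage, and along the path N1-C3 and O7-C9 change together.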